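Two substituents flank the reacting atoms in the structures as drawn: `FC(F)(F)c1cccc([C:8]#[N+:3][O-:4])c1.CC(=O)[C:7]#[CH:5]>>CC(=O)[c:7]1[o:4][n:3][c:8](-c2cccc(C(F)(F)F)c2)[cH:5]1`. On the left, C8 carries a benzene ring with a trifluoromethyl group meta to it. C8 is triply bonded to N3, which has a positive formal charge and bears O4 with a negative formal charge. In the alkyne, C5 is the terminal carbon with its one hydrogen, while C7 carries the acetyl group. Two bonds form, C8-C5 and O4-C7, and they close a five-membered ring of C7, O4, N3, C8 and C5. In the product the acetyl group stands on C7, beside O4, the benzene ring stands on C8, and C5 keeps its hydrogen between them.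

The step drawn here, read from left to right, is a 1,3-dipolar cycloaddition of a nitrile oxide to an alkyne.

The drawing leaves the energies open. How high is the barrier, what is the energy of the step as a whole, and what numbers do other levels assign to the same saddle point? At that saddle point the reacting atoms form a ring of five atoms. It was optimised at B3LYP-D3(BJ)/def2-SVP, as were the minima on both sides, and every other level discussed here is a single point on those geometries. Energies are given in electronic energy at B3LYP-D3(BJ)/def2-SVP in the gas phase and a barrier is counted from the separated molecules, unless something else is named.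

The calculation arrives at a 7.2 kcal/mol barrier at B3LYP-D3(BJ)/def2-SVP in the gas phase, in electronic energy, above the separated molecules. For the step as a whole, the computed value is a -85.8 kcal/mol reaction energy at B3LYP-D3(BJ)/def2-SVP in the gas phase, in electronic energy, between the separate, relaxed molecules of the two sides.

Which number does the saddle point receive once the basis set is exchanged? On those geometries the exchange yields a 5.5 kcal/mol barrier at B3LYP-D3(BJ)/6-31G(d)//B3LYP-D3(BJ)/def2-SVP in the gas phase, in electronic energy, above the separated molecules. Across the whole step it comes to a -89.0 kcal/mol reaction energy at B3LYP-D3(BJ)/6-31G(d)//B3LYP-D3(BJ)/def2-SVP in the gas phase, in electronic energy, between the separate, relaxed molecules of the two sides. Set against B3LYP-D3(BJ)/def2-SVP, B3LYP-D3(BJ)/6-31G(d)//B3LYP-D3(BJ)/def2-SVP lowers the barrier, counted from the separated molecules, by 1.7 kcal/mol; both barriers are in electronic energy in the gas phase.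

Another functional comes next, on that same basis set. What does it assign? The saddle point now stands at an 11.0 kcal/mol barrier at M06-2X/6-31G(d)//B3LYP-D3(BJ)/def2-SVP in the gas phase, in electronic energy, above the separated molecules. The step as a whole carries a -92.7 kcal/mol reaction energy at M06-2X/6-31G(d)//B3LYP-D3(BJ)/def2-SVP in the gas phase, in electronic energy, between the separate, relaxed molecules of the two sides. Set against B3LYP-D3(BJ)/def2-SVP, M06-2X/6-31G(d)//B3LYP-D3(BJ)/def2-SVP raises the barrier, counted from the separated molecules, by 3.8 kcal/mol; both barriers are in electronic energy in the gas phase.

A third functional then enters, taken on the basis set of the optimisation. Here the calculation returns an 11.3 kcal/mol barrier at ωB97X-D/def2-SVP//B3LYP-D3(BJ)/def2-SVP in the gas phase, in electronic energy, above the separated molecules. For the whole step the value is a -91.8 kcal/mol reaction energy at ωB97X-D/def2-SVP//B3LYP-D3(BJ)/def2-SVP in the gas phase, in electronic energy, between the separate, relaxed molecules of the two sides. Set against B3LYP-D3(BJ)/def2-SVP, ωB97X-D/def2-SVP//B3LYP-D3(BJ)/def2-SVP raises the barrier, counted from the separated molecules, by 4.1 kcal/mol; both barriers are in electronic energy in the gas phase.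

The last level keeps this third functional and exchanges the basis set. What stands there for the same saddle point? On the same geometries the answer is a 13.8 kcal/mol barrier at ωB97X-D/def2-TZVP//B3LYP-D3(BJ)/def2-SVP in the gas phase, in electronic energy, above the separated molecules. Its counterpart for the whole step is a -85.5 kcal/mol reaction energy at ωB97X-D/def2-TZVP//B3LYP-D3(BJ)/def2-SVP in the gas phase, in electronic energy, between the separate, relaxed molecules of the two sides. Set against B3LYP-D3(BJ)/def2-SVP, ωB97X-D/def2-TZVP//B3LYP-D3(BJ)/def2-SVP raises the barrier, counted from the separated molecules, by 6.6 kcal/mol; both barriers are in electronic energy in the gas phase.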